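The forecaster thought of the four-membered ring in `CC(C)O/C=[C:7]1/[CH2:8][C:6](=O)[O:9]1>>CC(C)OC=[C:7]=[CH2:8].O=[C:6]=[O:9]` before anything else.

As drawn, from left to right, this step is a loss of carbon dioxide from a 4-alkylidene beta-lactone to an allene.

What does the drawing itself give away? The ring holds C6, C8, C7 and O9. C6 carries the carbonyl oxygen, and C7 carries the exocyclic double bond to the carbon that bears the isopropoxy group. One molecule stands on the left and two stand on the right. C8-C6 and O9-C7 break as drawn. C6 leaves with O9 and the carbonyl oxygen as carbon dioxide. C7 ends as the central carbon of the allene, and C8 becomes its terminal methylene. C8-C7 rises to a double bond, and C6-O9 rises to a double bond as well.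

How would the two breaking bonds share the work? The forecaster reasoned that they should break in one event, and it expected an unsymmetrical ring opening. O9 was thought to be the better leaving group in a polarized sense. As O9 pulled away from C7, it would take on carboxylate-like character, and C7 would take on vinyl-cation-like character. The isopropoxy group should donate electron density toward that positive centre through the enol ether double bond, and that should make O9-C7 cheaper to stretch. C8 would have no comparable help with a negative charge, so C8-C6 should stay the shorter bond at the saddle point. The forecaster expected the carbon-oxygen bond to stretch the more of the two.

How high would the barrier be? The forecaster argued that two single bonds must break in a poorly overlapping arrangement. That should cost more than an ordinary pericyclic step.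

Where would the saddle point sit between the two ends? The forecaster reasoned that the opening of the ring and the formation of carbon dioxide should pull it somewhat toward the reactant side. It concluded that the need to break two bonds should keep the position central, and it expected neither an early nor a late saddle point.

So what are the two breaking bonds like at the saddle point? The optimised path runs from C8-C6 measuring 1.53 Å at the reactant end of the path to C8-C6 measuring 1.81 Å at the transition state. The forecast of 1.92 Å for C8-C6 was 0.11 Å too long, which counts as a hit.

Now the carbon-oxygen bond of the ring. The calculation has O9-C7 measuring 1.42 Å at the reactant end of the path and then O9-C7 measuring 2.18 Å at the transition state. The forecast of 2.15 Å for O9-C7 was 0.03 Å too short, which counts as a hit.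

How far has each bond come at that point? By bond order is meant the Wiberg bond order in the IAO basis, by charge the IAO charge, at B3LYP-D3(BJ)/def2-SVP. The optimised structure has C8-C6 with a bond order of 0.53 at the transition state and O9-C7 with a bond order of 0.18. The remaining two ring bonds appear as C8-C7 with a bond order of 1.33 and C6-O9 with a bond order of 1.48. C8-C6 stands at 44% of its change in bond order, and O9-C7 stands at 81% of its change in bond order. On average the two breaking bonds stand at 62% of their change in bond order. The blind forecast that the transition state would be central does not hold: this is a late transition state.

In what order do the bonds move along the path? Along the path the bonds change in one stage, and along the path O9-C7 changes before C8-C6.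

Which charges do the four ring atoms carry? On O9 the calculation has a charge of -0.34 e on O9 at the reactant end of the path and then a charge of -0.52 e on O9 at the transition state. For C6 the pair is a charge of 0.53 e on C6 at the reactant end of the path and a charge of 0.60 e on C6 at the transition state. C7 comes with a charge of 0.08 e on C7 at the reactant end of the path and then a charge of 0.11 e on C7 at the transition state. C8 comes with a charge of -0.33 e on C8 at the reactant end of the path and then a charge of -0.38 e on C8 at the transition state.

What remains is the energy. The level is ωB97M-V/def2-TZVP//B3LYP-D3(BJ)/def2-SVP in the gas phase and the energies are given in electronic energy, unless something else is named; a barrier is counted from the minimum at the reactant end of the path. The calculation arrives at a reaction energy in electronic energy between the minima at the two ends of the path at ωB97M-V/def2-TZVP//B3LYP-D3(BJ)/def2-SVP in the gas phase that comes to -2.8 kcal/mol.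

And how high is the saddle point above the ring? The barrier in electronic energy above the minimum at the reactant end of the path in the gas phase, always with the saddle point and the minima on both sides as optimised at B3LYP-D3(BJ)/def2-SVP, comes to 47.5 kcal/mol at B3LYP-D3(BJ)/def2-SVP, 44.7 kcal/mol at B3LYP-D3(BJ)/def2-TZVP, 55.9 kcal/mol at M06-2X/6-31G(d), 52.4 kcal/mol at ωB97X-D/def2-TZVP and 52.4 kcal/mol at ωB97M-V/def2-TZVP. The blind forecast of 36.0 kcal/mol for the barrier in electronic energy above the minimum at the reactant end of the path at ωB97M-V/def2-TZVP//B3LYP-D3(BJ)/def2-SVP in the gas phase was 16.4 kcal/mol too low.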